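What barrier does the step `[H]/N=[C:2](/[NH2:8])[CH2:3][C:4](C=O)=[CH2:6]>>O=C[C:4]([CH3:6])=[CH2:3].N=[C:2]=[NH:8]` carry at each of two kinds of calculation, where does it stand among the steps of its class, and what does that say for a next step of the class? In the reactant `[H]/N=[C:2](/[NH2:8])[CH2:3][C:4](C=O)=[CH2:6]`, C2 is an amidine carbon bearing an imine nitrogen and the amino nitrogen N8, C3 is a methylene group linking C2 to C4, and C4 bears a formyl group and the terminal methylene carbon C6. The steps classed with this one are steps that start from one molecule, taken from two public data sets and computed anew; they share one pattern of bonds with it: a carbon-hydrogen bond forms, a carbon-carbon bond breaks, a hydrogen-nitrogen bond breaks, a carbon-carbon single bond becomes a double bond, a carbon-nitrogen single bond becomes a double bond and a carbon-carbon double bond becomes a single bond. For the class it counts which bonds change and which of them share an atom, nothing else in the molecule; no member has more than 10 non-hydrogen atoms. H8 is one of the two hydrogens on N8, and the chain from N8 to C6 runs through C2, C3 and C4. In the step, H8 passes from N8 to C6: N8-H8 breaks and C6-H8 forms. C3-C2 breaks, and the molecule comes apart into two products. C2-N8 rises to a double bond, C3-C4 rises to a double bond and C4-C6 drops to a single bond. At the saddle point the reacting atoms form a ring of six atoms: N8, H8, C6, C4, C3 and C2. The products are `[CH2:3]=[C:4]([CH3:6])C=O`, in which C6 is now a methyl carbon and C3 a methylene end, and the carbodiimide `N=[C:2]=[NH:8]`, in which C2 bears two double bonds to nitrogen. Barriers from the minimum at the reactant end of the path, in electronic energy, in the gas phase, on geometries optimised at B3LYP-D3(BJ)/def2-SVP. From B3LYP/def2-SVP to B3LYP-D3(BJ)/def2-SVP this step's barrier goes from 57.4 kcal/mol to 57.0 kcal/mol: by -0.4 kcal/mol. Eight of ten of the 62 steps of its class computed alike show a move between -1.5 kcal/mol and -0.2 kcal/mol, with a median of -0.8 kcal/mol: this step lies inside that span. For a next step of this class computed alike, add the class's median to its barrier at B3LYP/def2-SVP and allow 0.7 kcal/mol either way for the barrier at B3LYP-D3(BJ)/def2-SVP: eight of ten or more of the counted steps lay inside. If nothing is added, this step's barrier at B3LYP/def2-SVP is 0.4 kcal/mol off the one at B3LYP-D3(BJ)/def2-SVP; with the median added the sum reads 56.6 kcal/mol and misses by 0.4 kcal/mol: within the allowance. This step is itself among the 62 steps counted. On the same geometries the more reliable ωB97M-V/def2-TZVP gives this step a barrier of 65.1 kcal/mol.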